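In `CC(=O)c1ccc(/[N:9]=[CH:7]/[CH:6]=[CH:3]\[CH3:5])cc1>>CC(=O)c1ccc([NH:9]/[CH:7]=[CH:6]\[CH:3]=[CH2:5])cc1` the bond H5-C5 has to break and the bond H5-N9 has to form. H5 starts on the methyl carbon C5 and ends on N9, the atom that carries the benzene ring with its acetyl group in the para position. The step drawn here, read from left to right, is a [1,5] sigmatropic shift of hydrogen from a methyl group, cis to the imine carbon and facing the lone pair of nitrogen, to the nitrogen of a 1-azadiene, giving a dienamine. Along the chain between C5 and N9 the drawn bonds shift too: C7-N9 drops to a single bond, C6-C7 rises to a double bond, C3-C6 drops to a single bond and C5-C3 rises to a double bond. The product is the dienamine with a new N-H bond at N9.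

How high does the saddle point between these two structures lie above the reactant? How much of that number belongs to the saddle point itself, and how much to the level at which its energy is taken? And on which side of the reactant does the product end?

Unless something else is named, an energy here is an electronic energy at ωB97M-V/def2-TZVP on geometries from B3LYP-D3(BJ)/def2-SVP in the gas phase and a barrier is counted from the reactant at its lowest located minimum. For this hydrogen shift the calculation gives a 30.5 kcal/mol barrier in electronic energy above the reactant at its lowest located minimum at ωB97M-V/def2-TZVP//B3LYP-D3(BJ)/def2-SVP in the gas phase. One saddle point carries several barriers, one to each level: the barrier in electronic energy above the reactant at its lowest located minimum in the gas phase, always with the saddle point and the minima on both sides as optimised at B3LYP-D3(BJ)/def2-SVP, comes to 25.8 kcal/mol at B3LYP-D3(BJ)/def2-SVP, 29.6 kcal/mol at M06-2X/6-311+G(d,p), 29.8 kcal/mol at M06-2X/def2-TZVP, 27.2 kcal/mol at ωB97X-D/def2-SVP and 30.5 kcal/mol at ωB97M-V/def2-TZVP. Each of these levels can also be set against the level on which the geometries were optimised. From B3LYP-D3(BJ)/def2-SVP to M06-2X/6-311+G(d,p)//B3LYP-D3(BJ)/def2-SVP the barrier, counted from the reactant at its lowest located minimum, rises by 3.8 kcal/mol; both barriers are in electronic energy in the gas phase. Likewise, from B3LYP-D3(BJ)/def2-SVP to M06-2X/def2-TZVP//B3LYP-D3(BJ)/def2-SVP the barrier, counted from the reactant at its lowest located minimum, rises by 4.0 kcal/mol; both barriers are in electronic energy in the gas phase. In the same comparison, from B3LYP-D3(BJ)/def2-SVP to ωB97X-D/def2-SVP//B3LYP-D3(BJ)/def2-SVP the barrier, counted from the reactant at its lowest located minimum, rises by 1.4 kcal/mol; both barriers are in electronic energy in the gas phase.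

There remains the place where the step leads. The path shows a 0.8 kcal/mol reaction energy in electronic energy between the minima at the two ends of the path at ωB97M-V/def2-TZVP//B3LYP-D3(BJ)/def2-SVP in the gas phase. The step has a -0.8 kcal/mol reaction energy in electronic energy between the minima at the two ends of the path at B3LYP-D3(BJ)/def2-SVP in the gas phase.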